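What does it cost a methyl radical to bond to one carbon of this ring? We write the step on the board: `c1(NC(=O)Nc2ccc(OC)cc2)cccc(-c2nc([cH:6][cH:9]c2)N2CCCC2)c1.[CH3:1]>>[CH3:1][C@H:6]1[C](N2CCCC2)N=C(C=[CH:9]1)c1cc(NC(Nc2ccc(cc2)OC)=O)ccc1`. The step is an addition of a small carbon radical to a ring carbon of a six-membered aromatic ring.

Let us read the drawing slowly. The substrate has a six-membered ring with one ring nitrogen, and a five-membered nitrogen ring sits on the carbon between that ring nitrogen and C6. The arm with the urea group sits on the other carbon next to the ring nitrogen. One new bond appears, C6-C1, and nothing breaks. C9-C6 turns into a single bond. On the product side C6 carries the methyl group and its hydrogen, and the unpaired electron is drawn on the neighbouring ring carbon, which bears the five-membered ring.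

So we have two questions about geometry. How far apart are the two carbons at the transition state? And how much has the ring bond stretched there? The transition state has a C6-C1 separation of 2.25 Å in the transition structure beside C9-C6 measuring 1.40 Å at the saddle point. For comparison, the reactant has C9-C6 of length 1.38 Å in the path's first minimum. The product has C6-C1 at 1.54 Å in the path's last minimum and a C9-C6 distance of 1.50 Å at the end of the path.

Now we can return to the cost, with one note on the numbers: gas-phase electronic energy is meant, measured from the separate molecules. The source of both energies and geometries is OrbMol v2 (a neural network potential). The addition to C6 has a barrier of 6.2 kcal/mol. And where does the step end? The calculation returns a reaction energy of -24.8 kcal/mol, between the separate, relaxed molecules of the two sides. The path was followed from a single starting conformer. The potential aims to copy ωB97M-V with def2-TZVPD. A fit to DFT on similar steps raised the energy of the separated reactants by four tenths of a kcal/mol.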